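Which bonds change in the step `C/[N:5]=[CH:9]/C[C:1](=O)[NH2:8]>>C[N:5]1[C:1](=O)C[C@H:9]1[NH2:8]`, how does its barrier differ between two kinds of calculation on one set of geometries, where does it stand in its class, and what is to be allowed for on a next step of that class? Two bonds have to be made, N8-C9 and C1-N5; one has to be broken, C1-N8; and C9-N5 drops to a single bond. By its class are meant the steps of two public data sets, computed anew, that share its pattern of bonds formed, broken and changed in order between the same elements.

The reactant is one neutral open chain. A methyl group stands on N5, and N5 is joined by a double bond to C9, which carries one hydrogen and a methylene group. That methylene group links C9 to C1, the carbon of a primary amide: C1 bears the carbonyl oxygen and N8, and N8 carries two hydrogens. N5 and C9 make up an imine, and one methylene carbon separates it from the amide. There is no second reactant: all four reacting atoms belong to this chain. N8 has to part from C1 and bond to C9, while N5 keeps C9 and takes up C1. No hydrogen changes its atom in this step, and the carbonyl oxygen, the methyl group and the methylene group keep their bonds as drawn. At the saddle point the reacting atoms C1, N8, C9 and N5 form a ring of four atoms.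

The product is a four-membered lactam, and its new ring holds N5, C1, the methylene carbon and C9. N5 now bears the methyl group as the lactam nitrogen, and C9 bears an amino group, N8, and is drawn as a stereocentre.

The geometries come from B3LYP-D3(BJ)/def2-SVP; the barriers, electronic energies in the gas phase, count from the minimum at the reactant end of the path. The barrier of this step: 82.0 kcal/mol at B3LYP/def2-SVP; 80.8 kcal/mol at B3LYP-D3(BJ)/def2-SVP; the move, -1.2 kcal/mol. In its class, 101 steps computed alike, the same change comes to -0.6 kcal/mol in the median and to between -1.7 kcal/mol and +0.2 kcal/mol in eight of ten: this step lies inside that span. What to allow for on a next step of this class computed alike: 1.1 kcal/mol around the barrier at B3LYP/def2-SVP with the class's median added, as in eight of ten or more of these steps. On this step itself 82.0 kcal/mol with the median added gives 81.4 kcal/mol, 0.6 kcal/mol from the 80.8 kcal/mol at B3LYP-D3(BJ)/def2-SVP: within that allowance; without the median added the miss is 1.2 kcal/mol; this step is itself among the 101 steps counted.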